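How high is the barrier when peracetic acid delivers an oxygen atom to this fluorinated cyclohexenone, and how far does that number differ from one setting to another?

Let us start with the drawing: `O=C1CCC[CH:5]=[C:4]1F.C[C:8](=[O:9])[O:1][OH:2]>>O=C1CCC[C@H:5]2[C@:4]1(F)[O:2]2.C[C:8]([OH:9])=[O:1]`. The ring is a six-membered ketone, and C4 and C5 are the two carbons of its double bond. C4 carries a fluorine atom and is bonded directly to the carbonyl carbon of the ring, while C5 carries one hydrogen and is bonded to a ring methylene group. So the two ends of the double bond carry different groups. In the other partner, C8 carries a methyl group, a double bond to O9 and a single bond to O1; O1 is bonded to O2, and O2 carries H2. That gives a chain of five atoms, from O9 through C8, O1 and O2 to H2.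

Now set the two sides of the arrow against each other. On the right, O2 is bonded to both C4 and C5, and a three-membered ring of two carbons and one oxygen stands on the ketone ring: an epoxide, with the fluorine on C4. C5-O2 and C4-O2 are new bonds, and C5-C4 drops to a single bond. The peroxide link is gone, as O2-O1 breaks, and O2-H2 breaks as well. The former H2 now stands on O9, where H2-O9 forms. What remains of the peracid is acetic acid, with O1 as its carbonyl oxygen, so O1-C8 rises to a double bond and C8-O9 drops to a single bond. The oxygen delivered to the ring is thus O2, the atom that carried H2 on the left. What remains to ask is how high the saddle point of this one step stands.

Energies are electronic, at B3LYP-D3(BJ)/def2-SVP; the barrier is counted from the complex of the two partners; each number in a solvent rests on single points at the gas-phase geometries and is set against the gas phase; 0.5 kcal/mol or less counts as about the same. For this oxygen transfer the calculation gives a barrier of 25.2 kcal/mol in the gas phase. In the conductor-like model acetonitrile lowers the barrier by 3.3 kcal/mol and toluene lowers it by 1.8 kcal/mol. In SMD acetonitrile lowers the barrier by 2.9 kcal/mol and toluene lowers it by 1.6 kcal/mol. The conductor-like model and SMD lie within 0.5 kcal/mol of each other in the barrier, for each solvent. Charges are IAO charges. The named atoms are C4 and C5 of the ring double bond, the peroxide oxygens O1 and O2, the hydrogen H2, and C8 and O9 of the acid group; at them C5-O2, C4-O2 and H2-O9 form, O2-H2 and O2-O1 break, C5-C4 and C8-O9 drop to single bonds, and O1-C8 rises to a double bond. The named atoms bear 0.28 e more charge, whatever its sign, at the transition state than at the reactant end of the path. Of every 100 steps computed alike whose named atoms bear over 0.10 e more charge, signs aside, at the transition state, acetonitrile in the conductor-like model lowers the barrier in 64, leaves it about the same in 21 and raises it in 15: this step is one of the 64 with the lower barrier; in SMD acetonitrile lowers this step's barrier.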